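What bonds change in the step `CC(C)(C)[C:8](/[CH:7]=[CH:5]\[O:1][SiH:6](C)C)=[O:3]>>CC(C)(C)/[C:8](=[CH:7]/[CH:5]=[O:1])[O:3][SiH:6](C)C`, and what barrier does the calculation give it? C8 carries a tert-butyl group and a doubly bonded O3, and its third neighbour is C7. C7 bears one hydrogen and is doubly bonded to C5, which bears one hydrogen and O1. O1 in turn bears Si6, and Si6 carries one hydrogen and two methyl groups. The step drawn here, read from left to right, is a 1,5-shift of a silyl group between the two oxygens of a silyl enol ether of a 1,3-dicarbonyl compound. The reactant is a ketone at C8 and a silyl enol ether at C5 and C7, and O1 and C8 are drawn cis across the double bond between C7 and C5. The atoms O1, C5, C7, C8 and O3 make an open chain of five atoms with an oxygen at each end, and the silicon atom stands on O1 at the start of the step and on O3 at its close. One bond forms and one breaks: O3-Si6 forms, and O1-Si6 breaks. Four further bonds change their order along the chain. C8-C7 rises to a double bond and C5-O1 rises to a double bond, while O3-C8 drops to a single bond and C7-C5 drops to a single bond. The tert-butyl group stays on C8, the hydrogens stay on C5 and C7, and the hydrogen and the two methyl groups stay on Si6. The product is new in two places: C5 now bears O1 as the oxygen of an aldehyde group, and C8 now bears the silylated O3 beside the tert-butyl group, with O3 and C5 drawn cis across the new double bond to C7. The geometries come from B3LYP-D3(BJ)/def2-SVP; the barriers, electronic energies in the gas phase, count from the reactant at its lowest located minimum. Between B3LYP-D3(BJ)/def2-SVP and ωB97M-V/def2-TZVP this step's barrier moves by -0.5 kcal/mol: from 8.7 kcal/mol to 8.2 kcal/mol. Among the 49 steps of its class computed alike the median move is +0.1 kcal/mol; between -0.5 kcal/mol and +0.5 kcal/mol lie eight of ten: this step lies at the lower edge of that span. Between B3LYP-D3(BJ)/def2-SVP and ωB97M-V/def2-TZVP the class's median move is small, +0.1 kcal/mol: on a next step of this class computed alike it is the allowance that counts: 0.6 kcal/mol around the barrier at B3LYP-D3(BJ)/def2-SVP with the median added, as in eight of ten or more of these steps. For this step too the sum came within the allowance: 8.8 kcal/mol, 0.6 kcal/mol from its barrier at ωB97M-V/def2-TZVP.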